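The ethoxycarbonyl member: `O=c1o[cH:7][cH:4][cH:8][cH:1]1.CCOC(=O)/[CH:5]=[CH:2]/C>>CCOC(=O)[C@@H:5]1[C@H:1]2C(=O)O[C@H:7]([CH:4]=[CH:8]2)[C@H:2]1C`

The methylsulfonyl member: `O=c1o[cH:7][cH:4][cH:8][cH:1]1.CS(=O)(=O)/[CH:5]=[CH:2]/C>>CS(=O)(=O)[C@H:5]1[C@@H:1]2C(=O)O[C@@H:7]([CH:4]=[CH:8]2)[C@@H:2]1C`

The pair shown is made of two reactions of a single class: from left to right as drawn, a Diels-Alder reaction of a 2-pyrone with an alkene each time.

One change separates the two drawings: the group on C5 is ethoxycarbonyl in the ethoxycarbonyl member and methylsulfonyl in the methylsulfonyl member. The ethoxycarbonyl group is attached through its carbonyl carbon, the methylsulfonyl group through sulfur. On the left-hand side of each reaction stand the same pyrone and an alkene. The alkene has its double bond between C5 and C2, with the varied group on C5 and a methyl group on C2. On the right-hand side stands one molecule.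

For both members, C1-C5 and C7-C2 are the new bonds, so two bonds form, each joining a pyrone carbon to an alkene carbon. C5-C2 drops to a single bond. In the former pyrone ring, C1-C8 drops to a single bond, C4-C7 drops to a single bond, and C8-C4 rises to a double bond. Every pair of atoms bonded on the left-hand side is still bonded on the right-hand side, so none is gone.

The product is bicyclic: a six-membered carbocycle with one carbon-carbon double bond, bridged by the lactone unit of the former pyrone.

The varied group sits directly on an atom whose bonds change, on both sides. On the left-hand side, C5 is an alkene carbon. On the right-hand side, C5 is a ring carbon bonded to C1 and C2, and it still carries the group.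

Lower means more negative or less positive, and a lower member is named only where the two differ by more than 1.0 kcal/mol; the four reaction energies are computed at B3LYP-D3(BJ)/def2-SVP for the gas phase; the same structures, optimised at B3LYP-D3(BJ)/def2-SVP, are used for both kinds of energy, and the harmonic frequencies come from that level; both reaction energies are defined alike: the difference between the separate, relaxed molecules of the two sides, with the left-hand side subtracted; each free energy is that of ideal gases at 1 atm and 298.15 K; two molecules end as one in both reactions: translation and rotation are given up for vibration, a loss of entropy that the free energy counts and the electronic energy does not.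

The ethoxycarbonyl member's reaction energy in electronic energy amounts to -23.5 kcal/mol, the methylsulfonyl member's to -29.1 kcal/mol; the methylsulfonyl member's reaction energy is the lower of the two, by 5.6 kcal/mol.

In free energy, -5.4 kcal/mol is computed as the reaction energy of the ethoxycarbonyl member, -10.2 kcal/mol as that of the methylsulfonyl member, so that the methylsulfonyl member lies 4.8 kcal/mol lower.

Subtracting the ethoxycarbonyl member's reaction energy from the methylsulfonyl member's gives the energy of a formal exchange: the methylsulfonyl member's reaction forwards, the ethoxycarbonyl member's backwards.

The shifts from electronic energy to free energy are +18.1 kcal/mol (the ethoxycarbonyl member) and +18.9 kcal/mol (the methylsulfonyl member); with its sign, the difference is -5.6 kcal/mol before and -4.8 kcal/mol after the change, 0.8 kcal/mol apart.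

For 178 pairs from 125 reactions of the class, a reaction energy shifts by 18.7 kcal/mol in the median, a difference by 0.3 kcal/mol (sizes only); eight in ten differences change by 0.7 kcal/mol at most; for the 124 pairs that can be ranked in electronic energy, the ranking in free energy is the same in 109, reversed in none and too close to call in 15; this pair was itself counted.

If a further pair from the class is to be judged, take the difference as it stands in electronic energy and use that value in free energy: eight pairs out of ten stay within 0.7 kcal/mol; of the 124 ranked pairs the ranking survives in 109; single reaction energies are shifted at least twice as much, 18.7 kcal/mol against 0.3 kcal/mol in the median; the 0.7 kcal/mol reflects how the differences scatter, not how accurate the harmonic treatment is.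

The rule, applied to this pair, misses by 0.8 kcal/mol, outside the 0.7 kcal/mol allowed; the ranking is the same both times: the methylsulfonyl member lies lower in electronic energy and in free energy.

How often such an estimate holds was counted on some computed cases of the class; for further cases it may hold less often.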